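`[CH2:9]=[CH2:3].C1CC1[C:1](=[O:5])[O:6][OH:8]>>[CH2:9]1[CH2:3][O:8]1.C1CC1[C:1]([OH:5])=[O:6]`

`COC(=O)O[CH:3]=[CH2:9].C1CC1[C:1](=[O:5])[O:6][OH:8]>>COC(=O)O[C@@H:3]1[CH2:9][O:8]1.C1CC1[C:1]([OH:5])=[O:6]`

The two reactions drawn here belong to one class: read from left to right, each is an epoxidation of an alkene by a peracid (the Prilezhaev reaction).

In both the hydrogen member and the methoxycarbonyloxy member, the oxidant is the same peracid: its carbonyl carbon C1 carries a cyclopropyl ring, the carbonyl oxygen O5 and the peroxy oxygen O6, and O6 is bonded to O8, which bears H8. The bond changes are also the same in both reactions. C9-O8 and C3-O8 form, and O8 ends up on both alkene carbons. O8-O6 and O8-H8 break, and H8-O5 forms. C9-C3, drawn double in the alkene, drops to a single bond. O6-C1 rises to a double bond, while C1-O5 drops to a single bond. The alkene of the hydrogen member is ethylene, with a hydrogen on C3. That of the methoxycarbonyloxy member is methyl vinyl carbonate, in which the methoxycarbonyloxy group takes the place of that hydrogen. This group sits directly on C3, an atom that gains a bond to O8, and is attached through one of its own oxygens. C9 is a methylene end in both alkenes. Each reaction gives cyclopropanecarboxylic acid and an epoxide: ethylene oxide for the hydrogen member, and the epoxide bearing the methoxycarbonyloxy group on C3 for the other. Each epoxide holds a three-membered ring of two carbons and one oxygen.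

The zero of both barriers is the separated molecules; the geometries come from B3LYP-D3(BJ)/def2-SVP for both levels; a gap is called only where it is larger than 1.0 kcal/mol; the numbers compared are electronic energies in the gas phase. At B3LYP-D3(BJ)/def2-SVP, the hydrogen member has a barrier of 15.9 kcal/mol and the methoxycarbonyloxy member one of 14.7 kcal/mol, a gap of 1.2 kcal/mol with the methoxycarbonyloxy member as the lower. At ωB97M-V/def2-TZVP the barrier is 26.3 kcal/mol for the hydrogen member and 28.0 kcal/mol for the methoxycarbonyloxy member; the hydrogen member's is the lower by 1.7 kcal/mol. The barriers move by +10.4 kcal/mol for the hydrogen member and by +13.3 kcal/mol for the methoxycarbonyloxy member between B3LYP-D3(BJ)/def2-SVP and ωB97M-V/def2-TZVP; the gap between the two, counted as the methoxycarbonyloxy member's barrier less the hydrogen member's, changes from -1.2 kcal/mol to +1.7 kcal/mol, by 2.9 kcal/mol. Among 474 counted pairs that 397 reactions of the class form, by size, the median move is 11.5 kcal/mol for a barrier and 0.7 kcal/mol for a gap, and eight gaps of ten move by 1.3 kcal/mol or less; of the 354 pairs whose gap is called at B3LYP-D3(BJ)/def2-SVP, the order at ωB97M-V/def2-TZVP is the same in 334, the reverse in 2 and too close to call in 18; this pair is among those counted. When a further pair of the class is taken up, take the gap at B3LYP-D3(BJ)/def2-SVP as the estimate of the gap at ωB97M-V/def2-TZVP, usually to within 1.3 kcal/mol; a single barrier is another matter: its median move, 11.5 kcal/mol, is at least twice the gap's, 0.7 kcal/mol; how true either level is lies outside these numbers. This pair's gap moves by 2.9 kcal/mol, beyond the allowance of 1.3 kcal/mol; the methoxycarbonyloxy member has the lower barrier at B3LYP-D3(BJ)/def2-SVP and the hydrogen member at ωB97M-V/def2-TZVP: the order turns.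

How often such an estimate holds was counted on some computed cases of the class; for further cases it may hold less often.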